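How does `O=[C:8]=[C:9](F)F.CC[C:6]#[CH:4]>>CC[C:6]1=[CH:4][C:8](=O)[C:9]1(F)F` run: which of the new bonds comes first, and how high is the barrier?

Let us begin with the drawing. C9 bears two fluorine atoms and is joined by a double bond to C8, and C8 bears the oxygen atom. On the other molecule, C6 bears the ethyl group and C4 bears one hydrogen, and a triple bond joins these two carbons. Each molecule brings two unlike ends to the meeting. The product, `CC[C:6]1=[CH:4][C:8](=O)[C:9]1(F)F`, holds a ring of four carbon atoms. To reach it, C9-C6 forms and C8-C4 forms, while C9-C8 drops to a single bond and C4-C6 drops to a double bond.

The step drawn here, read from left to right, is a [2+2] cycloaddition of a ketene with an alkyne to a cyclobutenone. Partner A is `O=[C:8]=[C:9](F)F`, which bears C8 and C9, and partner B is `[CH:4]#[C:6]CC`, which bears C4 and C6.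

Now to what the drawing leaves open. How far apart are the atoms that must bond when the molecules reach the saddle point? The optimised structure has C9-C6 at 2.79 Å and C8-C4 at 1.96 Å at the transition state. For scale, the path ends with C9-C6 at 1.52 Å at the product end of the path and C8-C4 at 1.49 Å.

Do the two new bonds grow in step? Charges are IAO charges and bond orders are Wiberg bond orders in the IAO basis, at B3LYP-D3(BJ)/def2-SVP. Here, the bond order of C9-C6 at the transition state, 0.08, is smaller than that of C8-C4, 0.35. In terms of progress, C9-C6 stands at 8% of its change in bond order at the transition state, and C8-C4 stands at 34% of its change in bond order. Along the path C8-C4 changes before C9-C6, and the path runs in two stages through a single transition state, with no minimum between them.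

Where does this place the transition state between the two ends of the path? On average the two forming bonds stand at 21% of their change in bond order at the transition state, and the saddle point is early.

Which partner gives electrons to the other? Turning to the frontier orbitals, the gap from the HOMO of partner A to the LUMO of partner B at B3LYP-D3(BJ)/def2-SVP, 7.6 eV, is larger than the gap from the HOMO of partner B to the LUMO of partner A at B3LYP-D3(BJ)/def2-SVP, 4.5 eV. At the saddle point itself, partner B has given up 0.23 e of charge at the transition state, and partner A has taken up 0.23 e of charge at the transition state.

Energies come in now, and with them a convention: unless something else is named, an energy here is an electronic energy at ωB97M-V/def2-TZVP on geometries from B3LYP-D3(BJ)/def2-SVP in the gas phase and a barrier is counted from the separated molecules. How high is the barrier? The calculation finds a 5.7 kcal/mol barrier above the separated molecules, in electronic energy at ωB97M-V/def2-TZVP//B3LYP-D3(BJ)/def2-SVP in the gas phase.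

What does it cost to bend each partner into shape? The electronic distortion energy of partner A at B3LYP-D3(BJ)/def2-SVP in the gas phase, 14.1 kcal/mol, is larger than that of partner B, 2.7 kcal/mol. Once bent, the two partners meet with an electronic interaction energy of -15.6 kcal/mol between the two distorted partners at the transition state at B3LYP-D3(BJ)/def2-SVP in the gas phase.

Where does the step end? The path closes with a reaction energy of -73.8 kcal/mol between the separate, relaxed molecules of the two sides, in electronic energy at ωB97M-V/def2-TZVP//B3LYP-D3(BJ)/def2-SVP in the gas phase.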